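In `C[Se@@:9](=[O:1])[C:6](C)(CCC(=O)C(F)(F)F)[CH3:2]>>C[Se:9][OH:1].C[C:6](CCC(=O)C(F)(F)F)=[CH2:2]` the bonds to be made and broken are H2-O1, which forms, and H2-C2 and C6-Se9, which break. As drawn, from left to right, this step is a selenoxide syn elimination. The reactant `C[Se@@:9](=[O:1])[C:6](C)([CH3:2])CCC(=O)C(F)(F)F` is drawn with a defined configuration at Se9, which carries a methyl group, the doubly bound oxygen O1 and the carbon C6. C6 is a quaternary carbon. Beside Se9 it bears the methyl carbon C2, which holds H2, a second methyl group, and a chain of two methylene groups that ends in a ketone carbonyl capped by a trifluoromethyl group. C2-C6 rises to a double bond. The one molecule gives two. In the selenenic acid `C[Se:9][OH:1]`, O1 now bears the former H2 and is singly bound to Se9, and Se9 bears O1 and its methyl group alone. In the alkene `[CH2:2]=[C:6](C)CCC(=O)C(F)(F)F`, C2 is a terminal methylene carbon and C6 is its doubly bound partner.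
Electronic energies in the gas phase, barriers from the reactant at its lowest located minimum; both levels on geometries from B3LYP-D3(BJ)/def2-SVP. At B3LYP-D3(BJ)/def2-SVP this step's barrier is 19.2 kcal/mol, at B3LYP-D3(BJ)/def2-TZVP 22.7 kcal/mol: a move by +3.5 kcal/mol. In its class 151 steps are computed alike, median move +2.6 kcal/mol; eight of ten are found in the span from +1.6 kcal/mol to +3.2 kcal/mol: this step lies over the upper end of that span. For a next step of this class computed alike: add the class's median to the barrier at B3LYP-D3(BJ)/def2-SVP and allow for 1.0 kcal/mol: in eight of ten or more of these steps the sum lay that near the barrier at B3LYP-D3(BJ)/def2-TZVP. With nothing added this step's barriers at B3LYP-D3(BJ)/def2-SVP and at B3LYP-D3(BJ)/def2-TZVP lie 3.5 kcal/mol apart; the class's median added gives a sum of 21.8 kcal/mol, 0.9 kcal/mol away: within the allowance; that allowance is the span's longer side from the median: a step can lie beyond the end nearer the median and within the allowance. The 151 steps counted include this step.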